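`CC(C)(C)O[C:5]([O:2][CH2:7][C:4]#[CH:8])=[CH2:9]`

Student: What does this molecule do along its path, and how high is the climb?

Tutor: Start with what is drawn. C5 carries the tert-butoxy group through its oxygen, a double bond to the methylene end C9, and O2. O2 joins C5 to C7, a methylene carbon. C7 sits next to C4, and C4 is tied by a triple bond to C8, the terminal alkyne carbon with its one hydrogen. Here is the step as drawn: `CC(C)(C)O[C:5]([O:2][CH2:7][C:4]#[CH:8])=[CH2:9]>>CC(C)(C)O[C:5](=[O:2])[CH2:9][CH:8]=[C:4]=[CH2:7]`. As drawn, from left to right, this step is a propargyl Claisen-type [3,3]-sigmatropic rearrangement to an allene. Compare the two sides. C9-C8 forms and O2-C7 breaks. On the right, C5-O2 is drawn as a double bond, C9-C5 as a single bond, and C7-C4 and C4-C8 as the two double bonds of the allene. The reacting atoms form a ring of six atoms at the transition state.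

From these structures one would expect a single cyclic transition state and a path in one stage. The forecaster reasoned that the tert-butoxy group on C5 would act as a donor and ease the cleavage of O2-C7. It expected O2-C7 to change before C9-C8 for that reason. The forecaster thought the triple bond would pay a penalty on its way to the allene. That penalty should offset part of the gain from the donor. The forecaster judged that the pull toward the ester carbonyl would keep the transition state central. The forecaster concluded that the donor and the penalty would jointly fix the height of the barrier.

Now to the calculation. Barriers are counted from the minimum at the reactant end of the path; unless something else is named they are given in electronic energy, in the gas phase, at B3LYP-D3(BJ)/def2-SVP. By bond order is meant the Wiberg bond order in the IAO basis. Keep your eye on C9-C8 and O2-C7. 4% into the stretch of the path in which the bonds change, the electronic energy at B3LYP-D3(BJ)/def2-SVP in the gas phase stands at 12.0 kcal/mol above the minimum at the reactant end of the path; C9-C8 is 2.70 Å long (bond order 0.05), O2-C7 is 1.48 Å long (0.87).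

Where does the transition state lie? The transition state lies at 38% of the stretch of the path in which the bonds change. How high does it stand? The calculation puts the summit at a barrier in electronic energy above the minimum at the reactant end of the path at ωB97M-V/def2-TZVP//B3LYP-D3(BJ)/def2-SVP in the gas phase that comes to 23.6 kcal/mol. The path's own figure is a barrier in electronic energy above the minimum at the reactant end of the path at B3LYP-D3(BJ)/def2-SVP in the gas phase that comes to 19.4 kcal/mol. The blind forecast of 27.0 kcal/mol for the barrier in electronic energy above the minimum at the reactant end of the path at B3LYP-D3(BJ)/def2-SVP in the gas phase lies 7.6 kcal/mol over the calculated value.

How far have the bonds changed at that summit? The blind forecast that the transition state would be central does not hold: the two forming and breaking bonds have made 32% of their change in bond order at the transition state, on average: by that measure (under 40% early, over 60% late) it is early; where it lies on the way, in per cent of the stretch, is another measure.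

Do O2-C7 and C9-C8 change together, or one after the other? O2-C7 and C9-C8 are about equally far along at the transition state. O2-C7 reaches half of its change at 49% of the stretch of the path in which the bonds change, and C9-C8 reaches half of its change at 50% of that stretch. The blind forecast that O2-C7 would change before C9-C8 along the path stays open: the calculation does not settle it. As to the shape of the path, the forecast that the path would run in one stage holds: the path runs in one stage.

On the descent, look again at C9-C8 and O2-C7. 97% into the stretch of the path in which the bonds change, the electronic energy at B3LYP-D3(BJ)/def2-SVP in the gas phase stands at 22.7 kcal/mol below the minimum at the reactant end of the path; C9-C8 is 1.57 Å long (bond order 0.94), O2-C7 is 2.29 Å long (0.05). At 97% of that stretch the path is not yet at its end: the energy there lies 21.4 kcal/mol above the minimum at the product end of the path. For the whole step, the calculation finds a -44.1 kcal/mol reaction energy in electronic energy between the minima at the two ends of the path at B3LYP-D3(BJ)/def2-SVP in the gas phase.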